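How far does the barrier of this step shift between the two kinds of calculation, and what should I allow for on a next step of the same sort?

Start with what the drawing puts on and around the reacting atoms: `C[C:7](N)=[CH2:3].C/[N:4]=[CH:5]\C>>C[N:4]1[C@@:7](C)(N)[CH2:3][C@@H:5]1C`. The class of this step gathers steps that start from two molecules, drawn from a public data set and recomputed alike, in each of which, as here, a carbon-carbon bond forms, a carbon-nitrogen bond forms, a carbon-carbon double bond becomes a single bond and a carbon-nitrogen double bond becomes a single bond. Of a structure only the changing bonds, and which of them have an atom in common, decide on membership; 10 non-hydrogen atoms is the largest member's size.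

One partner is an enamine. Its carbon-carbon double bond joins C7 to C3; C7 carries a methyl group and an amino group, and C3 is a methylene end. The other partner is an imine. Its double bond joins N4 to C5; N4 carries a methyl group, and C5 carries a methyl group and one hydrogen. Across these two double bonds, C5-C3 forms as a new carbon-carbon bond and N4-C7 forms as a new carbon-nitrogen bond. C7-C3 drops to a single bond, and C5-N4 drops to a single bond. At the saddle point the reacting atoms form a ring of four atoms.

What is new in the product is a ring of four atoms, in the order N4, C7, C3, C5. N4 now bears three carbon atoms, C7 bears two nitrogen atoms and two carbon atoms, C3 sits between C7 and C5, and C5 bears N4, two carbon atoms and its hydrogen. C5 and C7 are both drawn as stereocentres.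

Both barriers are electronic energies in the gas phase, counted from the separated molecules, on geometries from B3LYP-D3(BJ)/def2-SVP. +2.0 kcal/mol: by so much this step's barrier moves from B3LYP-D3(BJ)/def2-SVP, 44.2 kcal/mol, to ωB97M-V/def2-TZVP, 46.2 kcal/mol. Among the 85 steps of its class computed alike the median move is +2.7 kcal/mol; between +1.2 kcal/mol and +4.6 kcal/mol lie eight of ten: this step lies inside that span. For a next step computed alike expect the barrier at ωB97M-V/def2-TZVP within 1.9 kcal/mol of its barrier at B3LYP-D3(BJ)/def2-SVP plus the class's median: eight of ten or more of the counted steps lay inside. Left as it stands, this step's 44.2 kcal/mol at B3LYP-D3(BJ)/def2-SVP lies 2.0 kcal/mol from its barrier at ωB97M-V/def2-TZVP; the sum with the median, 46.9 kcal/mol, is 0.7 kcal/mol off, within the allowance. The 85 steps counted include this step.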